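Read the groups on the reacting atoms in `C/[CH:6]=[N+:9](/C)[O-:5].C[C:3](C)=[N:7]CC#N>>C[C@H:6]1[N:9](C)[O:5][C:3](C)(C)[N:7]1CC#N`. The step drawn here, read from left to right, is a 1,3-dipolar cycloaddition of a nitrone to an imine. In the nitrone, C6 carries a methyl group and a hydrogen and is double-bonded to N9, which carries a methyl group of its own and the oxygen O5. N9 bears the formal positive charge and O5 the formal negative charge. In the imine, C3 carries two methyl groups and is double-bonded to N7, and N7 carries the cyanomethyl group. Two bonds form: C6-N7 joins the nitrone's carbon to the imine's nitrogen, and O5-C3 joins the nitrone's oxygen to the imine's carbon. C6-N9 drops to a single bond, and N7-C3 drops to a single bond. At the saddle point the reacting atoms form a ring of five atoms, exo in shape. The product holds a new five-membered ring with no formal charges: C3 now bears O5, N7 and its two methyl groups, and C6 is a stereocentre bearing N7, N9, its methyl group and its hydrogen. Electronic energies in the gas phase, barriers from the separated molecules; both levels on geometries from B3LYP-D3(BJ)/def2-SVP. 13.0 kcal/mol at B3LYP-D3(BJ)/def2-SVP, 17.5 kcal/mol at ωB97M-V/def2-TZVP: this step's barrier moves by +4.5 kcal/mol between the two. Among the 65 steps of its class computed alike the median move is +3.3 kcal/mol; between +2.1 kcal/mol and +4.5 kcal/mol lie eight of ten: this step lies at the upper edge of that span. The class's median added to the barrier at B3LYP-D3(BJ)/def2-SVP estimates the barrier at ωB97M-V/def2-TZVP for a next step computed alike, 1.2 kcal/mol being the allowance: eight of ten or more of the steps counted came within the allowance. Taken as it is, this step's barrier at B3LYP-D3(BJ)/def2-SVP misses the one at ωB97M-V/def2-TZVP by 4.5 kcal/mol; the median puts the sum at 16.3 kcal/mol, a distance of 1.2 kcal/mol: within the allowance. This step does not belong to the 65 steps counted.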